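Problem as set: take the one-step rearrangement `C/C(=[C-:8]\N)[N@@H+:6](N)[CH2:4]C>>C/C(=[C:8](\N)[CH2:4]C)[NH:6]N`, in which an ethyl group changes its point of attachment inside a single molecule. How high is the barrier, and where between the two sides does the saddle point lie? The convention for the answer: what follows is electronic energy at B3LYP-D3/TZVP in the gas phase wherever nothing else is named, with each barrier counted from the reactant as the data set optimised it on its own. The RGD1 data set gives the energies, at B3LYP-D3/TZVP; ours, on the set's geometries, are the bond orders and charges, at B3LYP-D3(BJ)/def2-SVP; the set assigned the saddle point to this reaction with a trained classifier, and it reports no path followed from it at a DFT level. The data set lists this step in the opposite direction: the side told here as the reactant is the one that it lists as the product, and the barrier told here is counted from the data set's own energies of the saddle point and of that side.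

Solution, beginning with what can be read off the drawing. The reactant `C[CH2:4][N@H+:6](N)/C(C)=[C-:8]/N` carries two formal charges. N6 is a positively charged nitrogen bearing a hydrogen, an amino group, the ethyl group through C4, and the methyl-bearing alkene carbon. C8 is the other alkene carbon; it carries the negative formal charge and an amino group. N6 and C8 are therefore separated by one atom. In the product `C[CH2:4]/[C:8](N)=C(/C)[NH:6]N` both formal charges are gone, the ethyl group is attached to C8, and N6 is a neutral nitrogen keeping its hydrogen and its amino group.

Which bonds change? C4-N6 breaks and C4-C8 forms, and nothing else in the drawing is altered. What ring do the reacting atoms make? C4, N6, the methyl-bearing carbon and C8 give a ring of four atoms, with C4 as the migrating centre.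

Now what one would say without numbers. The forecaster reasoned that a charge-separated reactant in the gas phase should lie high in energy, so that removing both charges should give the step a strong driving force. The forecaster argued that a saturated carbon shifting within so small a ring could overlap only poorly with both partners at once, so the barrier was expected to stay appreciable despite that driving force. The forecaster thought the two amino groups would change this only slightly. For the geometry, the forecaster pictured C4 bridging N6 and C8, with the breaking bond expected to be stretched and the forming bond expected to be long as well.

How high is the climb? The calculation gives a barrier in electronic energy at B3LYP-D3/TZVP in the gas phase (above the reactant as the data set optimised it on its own) that comes to 38.8 kcal/mol. On the barrier: the blind forecast of 25.0 kcal/mol for the barrier in electronic energy at B3LYP-D3/TZVP in the gas phase (above the reactant as the data set optimised it on its own) was 13.8 kcal/mol too low. For the balance between the two sides the calculation gives a reaction energy of -55.9 kcal/mol in electronic energy at B3LYP-D3/TZVP in the gas phase (between the molecules of the two sides, each as the data set optimised it on its own). The way back then has a 94.7 kcal/mol reverse barrier in electronic energy at B3LYP-D3/TZVP in the gas phase (above the product as the data set optimised it on its own).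

What does the four-atom ring look like at the top? The calculation gives lengths of 2.10 Å for C4-N6 and 2.42 Å for C4-C8 at the transition state. On the breaking bond: the forecast of 2.15 Å for C4-N6 was 0.05 Å too long, which counts as a hit. On the forming bond: the forecast of 2.25 Å for C4-C8 was 0.17 Å too short.

How far has each bond changed there? A note to self on definitions: bond orders are Wiberg bond orders in the IAO basis and charges are IAO charges, at B3LYP-D3(BJ)/def2-SVP on the data set's geometries. The saddle point has a bond order of 0.40 for C4-N6 at the transition state and a bond order of 0.41 for C4-C8. As shares of the change between the two sides: C4-N6 has made 57% of its change in bond order, and C4-C8 has made 38% of its change in bond order. Averaged, the two forming and breaking bonds have made 47% of their change in bond order on average. On the position question of the problem: the saddle point is central.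

Where does the charge sit on the three reacting atoms? The calculation gives a charge of -0.16 e on C8 at the transition state, a charge of -0.14 e on C4 and a charge of -0.13 e on N6.

The answer: a barrier of 38.8 kcal/mol in electronic energy at B3LYP-D3/TZVP in the gas phase (above the reactant as the data set optimised it on its own); a central transition state.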